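In `O=C[C:8]#[C:1][CH2:9][OH:3]>>O=C[C:8](=[C:1]=[CH2:9])[OH:3]`, an aldehyde group sits on C8, one end of the alkyne, and the hydroxyl oxygen O3 sits on C9, the methylene carbon attached to C1 at the other end. A carbon-oxygen bond forms, a carbon-oxygen bond breaks, a carbon-carbon single bond becomes a double bond and a carbon-carbon triple bond becomes a double bond: this pattern the step shares with the other members of its class, steps that start from one molecule, all from two public data sets, all recomputed alike. In the steps of one class the same bonds change and the same ones share an atom; the members have at most 8 non-hydrogen atoms. The starting material is one unbranched chain: the aldehyde carbon, then C8, C1 and C9 in a row, with O3 at the far end beyond C9. C8 and C1 are joined by the triple bond, and neither of them bears a hydrogen. C9 bears two hydrogens and is held to C1 by a single bond. O3 bears one hydrogen. Starting material and product carry the same atoms, so this is an isomerisation of one molecule, with no partner and no reagent drawn. In the step, the hydroxyl group changes carbon, from C9 to C8, two bonds along the chain. O3-C8 forms and O3-C9 breaks. C1-C8 drops to a double bond, and C9-C1 rises to a double bond. At the saddle point, the reacting atoms O3, C9, C1 and C8 form a ring of four atoms. What is new in the product is an allene, with C1 between its two double bonds and with C8 bearing the hydroxyl group beside the aldehyde group. Both barriers are electronic energies in the gas phase, counted from the minimum at the reactant end of the path, on geometries from B3LYP-D3(BJ)/def2-SVP. Between B3LYP/def2-SVP and B3LYP-D3(BJ)/def2-SVP this step's barrier moves by -0.9 kcal/mol: from 66.4 kcal/mol to 65.5 kcal/mol. Among the 34 steps of its class computed alike the median move is -0.8 kcal/mol; between -1.4 kcal/mol and -0.5 kcal/mol lie eight of ten: this step lies inside that span. Take the barrier at B3LYP/def2-SVP of a next step computed alike and add the median of its class; the barrier at B3LYP-D3(BJ)/def2-SVP should lie within 0.6 kcal/mol of that: eight of ten or more of the counted steps lay inside. With nothing added this step's barriers at B3LYP/def2-SVP and at B3LYP-D3(BJ)/def2-SVP lie 0.9 kcal/mol apart; the class's median added gives a sum of 65.6 kcal/mol, 0.1 kcal/mol away: within the allowance. This step is itself among the 34 steps counted.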